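The bonds to be made and broken can be read from the reaction `CC(C)(C)[S@:2](=O)[O:1][CH2:9][CH:8]=[C:7](C)C>>CC(C)(C)[S@@:2](=O)([C:7](C)(C)[CH:8]=[CH2:9])=[O:1]`. C7-S2 forms. C9-O1 breaks. As drawn, from left to right, this step is a [2,3] rearrangement of an allyl sulfinate to an allyl sulfone. The reactant `C[C:7](C)=[CH:8][CH2:9][O:1][S@@:2](=O)C(C)(C)C` is the sulfinate: S2 bears a tert-butyl group, a doubly bonded oxygen and O1, and O1 links S2 to the methylene carbon C9. C9 is attached to C8, a carbon with one hydrogen, and C8 is joined by a double bond to C7, which carries two methyl groups. S2 attaches at C7, the carbon at the other end of the allyl unit from C9. C8-C9 rises to a double bond, C7-C8 drops to a single bond, and O1-S2 rises to a double bond. At the saddle point, the reacting atoms S2, O1, C9, C8 and C7 form a ring of five atoms. The product `[CH2:9]=[CH:8][C:7](C)(C)[S:2](=O)(=[O:1])C(C)(C)C` is the sulfone: S2 now bears two doubly bonded oxygens and C7, and C7 bears S2 and a vinyl group, whose terminal methylene is C9. Gas phase, electronic energies, barriers from the reactant at its lowest located minimum; the geometries come from B3LYP-D3(BJ)/def2-SVP. 34.6 kcal/mol at B3LYP/def2-SVP, 31.2 kcal/mol at B3LYP-D3(BJ)/def2-SVP: this step's barrier moves by -3.4 kcal/mol between the two. Of its class 38 steps are computed alike: for them that move has a median of -1.1 kcal/mol, and eight of ten lie between -2.2 kcal/mol and -0.3 kcal/mol: this step lies under the lower end of that span. Take the barrier at B3LYP/def2-SVP of a next step computed alike and add the median of its class; the barrier at B3LYP-D3(BJ)/def2-SVP should lie within 1.1 kcal/mol of that: in the class itself that held for eight of ten or more of the steps. Taken as it is, this step's barrier at B3LYP/def2-SVP misses the one at B3LYP-D3(BJ)/def2-SVP by 3.4 kcal/mol; the sum with the median, 33.5 kcal/mol, is 2.3 kcal/mol off, outside the allowance. This step is not among the 38 steps counted.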